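The bonds to be made and broken stand in the step as drawn, `C[C:9](C)([CH3:3])[O:2][C:7](N(C/C=C/C(=O)Nc1cc2c(Nc3ccc(F)c(Cl)c3)ncnc2s1)C1CCOCC1)=[O:5]>>C[C:9](C)=[CH2:3].O=C(/C=C/CN(C1CCOCC1)[C:7](=[O:2])[OH:5])Nc1cc2c(Nc3ccc(F)c(Cl)c3)ncnc2s1`: O5-H3 forms, C9-O2 breaks and C3-H3 breaks. As drawn, the step is a loss of isobutene from a tert-butyl carbamate.

Which groups sit on or next to these atoms? C9 carries two methyl groups, C3 and O2, and C3 is itself a methyl carbon, with H3 as one of its three hydrogens. O2 links C9 to C7. C7 carries O5 as a carbonyl oxygen, and also a nitrogen that bears a six-membered ring with one oxygen in it and an unsaturated chain running on to an amide. Counted along the bonds of the reactant, the chain from H3 to O5 runs over C3, C9, O2 and C7.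

What else differs between the two sides of the drawing? In the products, C7-O5 becomes a single bond, O2-C7 rises to a double bond and C9-C3 becomes a double bond. One product is the alkene that holds C9 and its two methyl groups; the other keeps the nitrogen on C7 and has the former H3 on O5.

How long are the forming and breaking bonds at the saddle point, and how do they stand beside the two sides? The reactant has C9-O2 measuring 1.46 Å at the reactant end and C3-H3 measuring 1.09 Å at the reactant end. The saddle point shows an O5-H3 distance of 1.39 Å and C9-O2 at 2.17 Å and C3-H3 at 1.25 Å. On the product side stands O5-H3 measuring 0.97 Å in the path's last minimum.

How much bonding is there in each of them at that point, and in the bonds around C7 and between C9 and C3? In what comes next, the Wiberg bond orders were taken from GFN2-xTB. The computation yields a bond order of 0.22 for C9-O2 at the saddle and a bond order of 0.55 for C3-H3. Beside them stands a bond order of 0.28 for O5-H3. Around C7 the computed structure has a bond order of 1.34 for C7-O5 and a bond order of 1.41 for O2-C7. Between the two carbons of the alkene there is a bond order of 1.35 for C9-C3.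

How high does the barrier lie, and where does the step end? The neural network potential OrbMol v2 supplied the energies and structures. The potential imitates ωB97M-V in def2-TZVPD. Each electronic energy holds a correction from a small network taught on related steps at the potential's target DFT level. Now the climb: the measure is gas-phase electronic energy, from the minimum at the start of the path. The step costs an activation barrier of 40.5 kcal/mol. It closes with an energy of reaction of 7.0 kcal/mol between the two end minima, the products lying together as one complex. One initial conformer underlies the barrier. Electronic energies contain no zero-point energy, and a hydrogen moves in this step.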